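`C[C:8](=[N:9]/N)/[C:5](N)=[CH:1]/C`

Which ring of atoms holds the bonds that change in this step?

At the transition state the reacting atoms C1, C5, C8 and N9 form a ring of four atoms, in the step `C[C:8](=[N:9]/N)/[C:5](N)=[CH:1]/C>>C[C:8]1=[C:5](N)[C@@H:1](C)[N:9]1N`. What changes in this step is this: a carbon-nitrogen bond forms, a carbon-carbon single bond becomes a double bond, a carbon-carbon double bond becomes a single bond and a carbon-nitrogen double bond becomes a single bond; the class of this step holds steps that start from one molecule, taken from a public data set and computed anew, that share one pattern of such changes with it. Membership goes by the changing bonds and by which of them share an atom, not by what else the molecule bears; the largest member has 9 non-hydrogen atoms.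

Let us read the drawing patiently, beginning with the reactant, an open chain. C1 carries a hydrogen and a methyl group and is doubly bonded to C5. C5 carries an amino group and is singly bonded to C8. C8 carries a methyl group and is doubly bonded to N9, and N9 carries an amino group. The run of atoms C1, C5, C8, N9 thus holds two double bonds, and its two ends are C1 and N9. Between those ends, C1-N9 forms. C5-C1 drops to a single bond, C8-C5 rises to a double bond, and C8-N9 drops to a single bond. What is new in the product is a four-membered ring, closed by that new bond. C1 now bears a hydrogen, a methyl group and N9, and is a stereocentre as drawn. N9 now bears three single bonds, to C1, to C8 and to its amino group.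

B3LYP-D3(BJ)/def2-SVP, gas phase, for energies, geometries and harmonic frequencies alike; in this class one molecule passes through the saddle point, and both barriers count from the minimum at the reactant end of the path. Vibrations keep half a quantum each even at absolute zero: the zero-point energy; its change on the way to the saddle point goes into the barrier. In electronic energy the barrier is 61.2 kcal/mol, with zero-point energy 58.9 kcal/mol: this step's correction comes to -2.3 kcal/mol. Counted over 212 of the class's steps, the correction has a median of -1.3 kcal/mol; the middle four fifths reach from -2.0 kcal/mol to -0.8 kcal/mol; the step told here lies under that range. On a further step of the class take 1.3 kcal/mol off the electronic barrier and keep a margin of 0.7 kcal/mol: that held in at least four of five counted steps. Here: 61.2 kcal/mol less 1.3 kcal/mol leaves 59.9 kcal/mol, against 58.9 kcal/mol computed: 1.0 kcal/mol apart, outside the margin.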